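`C[Si](C)(C)/[CH:4]=[CH:7]/[CH2:3][B:6](Cl)Cl>>C[Si](C)(C)[C@H:4]([CH:7]=[CH2:3])[B:6](Cl)Cl`

`CCC/[CH:4]=[CH:7]/[CH2:3][B:6](Cl)Cl>>CCC[C@H:4]([CH:7]=[CH2:3])[B:6](Cl)Cl`

The two reactions shown share their class: either one, taken from left to right as drawn, is a 1,3-borotropic shift of an allylboron compound.

Both reactions share one reacting frame: a boron atom, B6, carrying two chlorine atoms, and a chain of three carbon atoms, C3, C7 and C4. In both the trimethylsilyl member and the propyl member, the left-hand side has B6 on the methylene carbon C3, with C3 joined to C7 by a single bond and C7 joined to C4 by a double bond. The right-hand side of each reaction has B6 on C4 and a methylene end at C3. The bond B6-C4 forms and the bond B6-C3 breaks. C3-C7 rises to a double bond, and C7-C4 drops to a single bond. The one group that is changed stands on C4: a trimethylsilyl group in the trimethylsilyl member, bonded to C4 through its silicon atom, and a propyl group in the propyl member, bonded to C4 through the end carbon of its chain. On the left-hand side this group sits on C4, a carbon of the double bond, separated by C7 from C3, the carbon that bears B6. On the right-hand side it sits on C4 beside B6, and that carbon also bears one hydrogen and C7.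

A difference of 1.0 kcal/mol or less is too close to call; above that, the lower reaction energy is the more negative or less positive one; a reaction energy is, for both members, the difference between the reactant and the product, each at its lowest located minimum, left-hand side subtracted from right-hand side; the four reaction energies are electronic energies, computed for the gas phase; the same structures, those optimised at B3LYP-D3(BJ)/def2-SVP, are used at both levels.

The reaction energies at B3LYP/def2-SVP are -1.5 kcal/mol (the trimethylsilyl member) and 4.2 kcal/mol (the propyl member); the two differ by 5.7 kcal/mol, with the trimethylsilyl member the lower.

The trimethylsilyl member has a reaction energy of -5.6 kcal/mol at B3LYP-D3(BJ)/def2-SVP, the propyl member one of 2.2 kcal/mol: a difference of 7.8 kcal/mol, and the trimethylsilyl member lies lower.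

Run the propyl member's reaction forwards and the trimethylsilyl member's backwards, on paper: the energy of that exchange is the propyl member's reaction energy less the trimethylsilyl member's.

From B3LYP/def2-SVP to B3LYP-D3(BJ)/def2-SVP, -4.1 kcal/mol is the shift of the trimethylsilyl member's reaction energy and -2.0 kcal/mol that of the propyl member's; the difference between the two changes by 2.1 kcal/mol, from +5.7 kcal/mol to +7.8 kcal/mol.

For 89 pairs from 90 reactions of the class, the median sizes are 2.2 kcal/mol for the shift of a reaction energy and 1.5 kcal/mol for the change of a difference; in eight pairs out of ten the change stays at 2.3 kcal/mol or less; a lower member can be named at B3LYP/def2-SVP in 69 pairs: at B3LYP-D3(BJ)/def2-SVP the same member is lower in 67, the other in none, and the call is too close in 2; that count includes this pair.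

In the case of one more pair from this class, carry the difference at B3LYP/def2-SVP over unchanged; eight times out of ten the difference at B3LYP-D3(BJ)/def2-SVP lies within 2.3 kcal/mol of that; of the 69 ranked pairs the ranking survives in 67; one reaction energy alone shifts by 2.2 kcal/mol in the median, more than the 1.5 kcal/mol of a difference but short of double; whether either level is right in itself, these counts do not say.

For this pair the rule is off by 2.1 kcal/mol, a miss within the 2.3 kcal/mol that covers eight pairs in ten; the trimethylsilyl member stays the lower member, at B3LYP/def2-SVP and at B3LYP-D3(BJ)/def2-SVP.

How often such an estimate holds was counted on some computed cases of the class; for further cases it may hold less often.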